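The forecaster thought first of the five-membered ring and what it would lose. The step as drawn: `CC(C)C[n:2]1[n:7][n:4][c:1](C(F)(F)F)[n:9]1>>CC(C)C[N-:2][N+:9]#[C:1]C(F)(F)F.[N:7]#[N:4]`. As drawn, from left to right, this step is a loss of dinitrogen from a 2,5-disubstituted tetrazole to a nitrile imine. Reading the labels, the ring runs C1, N4, N7, N2, N9 and back to C1, with the isobutyl group on N2 and the trifluoromethyl group on C1. Two ring bonds break, C1-N4 and N2-N7. N7 and N4 leave as `N#N`, and N2, N9 and C1 stay behind as the chain of `CC(C)C[N-:2][N+:9]#[C:1]C(F)(F)F`, drawn with a formal negative charge on N2 and a formal positive charge on N9.

The forecaster reasoned that the main cost would be giving up the stabilised ring and building a high-energy dipole. It reasoned that dinitrogen and the step from one particle to two should pay some of that back. It thought the trifluoromethyl group would pull density away from the carbon and would add to the barrier. The forecaster assumed that strong heating would be needed. The forecaster inferred a figure for the barrier from these costs.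

For the geometry, the forecaster reasoned that both breaking bonds should be well stretched at the transition state. It reasoned that the nitrogen-nitrogen bond should stretch further because it should be the weaker and more polarizable of the two. The forecaster pictured a ring largely stripped of its stabilisation and a departing dinitrogen still unfinished; it concluded that the transition state would be central.

Now the calculation, and the energies come up front: what follows is free energy (low modes after Grimme, 1 M) at ωB97M-V/def2-TZVP on geometries from B3LYP-D3(BJ)/def2-SVP in the gas phase wherever nothing else is named, with each barrier counted from the minimum at the reactant end of the path. How high is the climb? The calculation gives a barrier in free energy (low modes after Grimme, 1 M) above the minimum at the reactant end of the path at ωB97M-V/def2-TZVP//B3LYP-D3(BJ)/def2-SVP in the gas phase that comes to 48.8 kcal/mol. The blind forecast of 41.0 kcal/mol for the barrier in free energy (low modes after Grimme, 1 M) above the minimum at the reactant end of the path at ωB97M-V/def2-TZVP//B3LYP-D3(BJ)/def2-SVP in the gas phase lies 7.8 kcal/mol under the calculated value. Next comes a reaction energy in free energy (low modes after Grimme, 1 M) between the minima at the two ends of the path at ωB97M-V/def2-TZVP//B3LYP-D3(BJ)/def2-SVP in the gas phase that comes to 18.5 kcal/mol. The path runs in one stage.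

On to the two breaking bonds, taken one at a time. The optimised structures have a C1-N4 distance of 1.35 Å at the reactant end of the path and a C1-N4 distance of 1.79 Å at the transition state. The forecast of 2.05 Å for C1-N4 is 0.26 Å longer than the calculated value. For the nitrogen-nitrogen bond, the same two points of the path have an N2-N7 distance of 1.33 Å at the reactant end of the path and an N2-N7 distance of 2.27 Å at the transition state. The forecast of 2.20 Å for N2-N7 is 0.07 Å shorter than the calculated value and counts as a hit.

How far have the bonds come? Here by bond order is meant the Wiberg bond order in the IAO basis, by charge the IAO charge, at B3LYP-D3(BJ)/def2-SVP. For the atom pairs that stay bonded, the saddle point has a bond order of 1.78 for C1-N9 at the transition state, a bond order of 1.55 for N9-N2 and a bond order of 2.58 for N7-N4. Of the two breaking bonds, the bond order of N2-N7 at the transition state, 0.27, is smaller than that of C1-N4, 0.52. Worth noting the charges on two atoms as well, N2 first: the path has 0.16 e on N2 at the reactant end of the path and -0.16 e on N2 at the transition state. On the departing side, it has -0.19 e on N4 at the reactant end of the path and -0.01 e on N4 at the transition state. Back to the bond orders: C1-N4 has covered 62% of the way to its product bond order, and N2-N7 has covered 80% of the way to its product bond order. On average the two breaking bonds stand at 71% of their change in bond order. The saddle point also has a synchronicity of 0.88 at the transition state. The blind forecast that the transition state would be central does not hold: this is a late transition state.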